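`[CH2:3]=[N+:6]=[N-:5].CCO[C:7]#[CH:2]>>CCO[C:7]1=[CH:2][CH2:3][N:6]=[N:5]1`

`C[CH:3]=[N+:6]=[N-:5].CCO[C:7]#[CH:2]>>CCO[C:7]1=[CH:2][C@@H:3](C)[N:6]=[N:5]1`

The pair shown is made of two reactions of a single class: from left to right as drawn, a 1,3-dipolar cycloaddition of a diazo compound to an alkyne each time.

The single change between the two structures is the group on C3: a hydrogen atom in the hydrogen member, a methyl group in the methyl member. On the left-hand side of each reaction stand two molecules: a diazo compound with the chain C3, N6, N5, a positive charge on N6 and a negative charge on N5, and an alkyne with the triple bond C2-C7 and an ethoxy group on C7. On the right-hand side stands one molecule with an uncharged five-membered ring of C7, C2, C3, N6 and N5. Two bonds are new there, C3-C2 and N5-C7. None of the left-hand connections is lost outright. C3-N6 drops to a single bond, and C2-C7 drops to a double bond. The changed group is bonded to C3 on both sides, directly on an atom whose bonds change: the terminal diazo carbon on the left, the ring carbon joined to C2 and N6 on the right.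

A reaction energy is, for both members, the difference between the separate, relaxed molecules of the two sides, left-hand side subtracted from right-hand side; reactants and products keep the structures optimised at B3LYP-D3(BJ)/def2-SVP, where their harmonic frequencies are computed as well; reaction energies are ranked with their signs, the more negative being the lower, and not ranked at 1.0 kcal/mol or less apart; what is compared throughout is the reaction energy at B3LYP-D3(BJ)/def2-SVP in the gas phase; in the free energies the temperature is 298.15 K and each molecule is an ideal gas at 1 atm; where two molecules become one, the free motion of two is traded for vibration in one, and the entropy so lost puts the reaction energy in free energy above the electronic one.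

The reaction energies in electronic energy are -64.1 kcal/mol (the hydrogen member) and -65.3 kcal/mol (the methyl member); the methyl member's reaction energy is the lower of the two, by 1.2 kcal/mol.

In free energy the hydrogen member shows a reaction energy of -46.5 kcal/mol, the methyl member one of -46.6 kcal/mol; neither is named as the lower, since 0.1 kcal/mol is too close to call.

On paper, the methyl member's reaction forwards and the hydrogen member's backwards add up to an exchange, whose energy is the methyl member's reaction energy less the hydrogen member's.

The shifts from electronic energy to free energy are +17.6 kcal/mol (the hydrogen member) and +18.7 kcal/mol (the methyl member); the difference between the two changes by 1.1 kcal/mol, from -1.2 kcal/mol to -0.1 kcal/mol.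

Within the class (329 counted pairs from 315 reactions), by size, reaction energies shift by 17.5 kcal/mol in the median and differences change by 0.5 kcal/mol; eight in ten differences change by no more than 1.3 kcal/mol; for the 261 pairs that can be ranked in electronic energy, the ranking in free energy is the same in 231, reversed in none and too close to call in 30; this pair is part of that count.

Given a further pair from this class, the difference in free energy can be put equal to the one in electronic energy, a rule that is off by 1.3 kcal/mol or less eight times out of ten; in 231 of the 261 ranked pairs the lower member stays the same; single reaction energies are shifted at least twice as much, 17.5 kcal/mol against 0.5 kcal/mol in the median; what is measured is the change of the kind of energy, not the error of the harmonic treatment.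

This pair's own difference changes by 1.1 kcal/mol between the two settings, within the rule's 1.3 kcal/mol; the ranking that can be given in electronic energy, with the methyl member lower, is too close to call in free energy.

How often such an estimate holds was counted on some computed cases of the class; for further cases it may hold less often.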